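`C(Nc1c2c(nc(n1)N[C@@H](CO)CC)n(cn2)C(C)C)c1[c:7]c(cc(O)c1)OC[CH:3]=[CH2:2]`

How high is the barrier for the aryl carbon C7 to bond to the terminal alkene carbon C2 in `C(Nc1c2c(nc(n1)N[C@@H](CO)CC)n(cn2)C(C)C)c1[c:7]c(cc(O)c1)OC[CH:3]=[CH2:2]>>OC[C@@H](CC)Nc1nc(NCc2[c:7]3[CH2:2][CH:3]COc3cc(c2)O)c2c(n(C(C)C)cn2)n1`?

In the reactant, C7 is the benzene ring carbon that bears the radical and has neither hydrogen nor substituent. One of its ring neighbours carries the ether oxygen of the allyl group, and the other carries a methylene group bonded to an amino nitrogen. Along the allyl chain, that oxygen is bonded to a methylene group, then to C3, and C3 is doubly bonded to the terminal carbon C2.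

The reaction is a six-membered ring closure by an aryl radical on an allyl group.

One bond forms, C2-C7, and C2-C3 drops to a single bond. The radical centre lies on C3 in the product. The new ring holds C7, C2, C3, the methylene group, the oxygen and the aryl carbon bearing that oxygen.

Two questions concern the saddle point: how far apart do C7 and C2 stand there, and has the alkene bond stretched at all? The computation gives a C2-C7 distance of 2.33 Å in the transition structure, beside C2-C3 at 1.35 Å in the transition structure. On either side of that structure stand a C2-C3 distance of 1.32 Å at the reactant end of the path and a C2-C3 distance of 1.48 Å at the product end of the path. The new bond shows a C2-C7 distance of 1.52 Å at the path's end.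

What remains is the energy.

Behind both geometries and energies stands OrbMol v2, which is a neural network potential.

For this step, counting starts at the minimum at the start of the path, in gas-phase free energy (low modes after Grimme, at 298 K and 1 atm).

The ring closure faces a 9.2 kcal/mol barrier. A single initial conformer lies behind the barrier.

And what is the balance between the two sides? Closing the ring comes with a -33.1 kcal/mol reaction energy, between the two end minima. The potential was built to copy ωB97M-V/def2-TZVPD.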